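A: Begin with the drawn structures: `O=c1ccc(n[nH]1)O[C@H]1c2c(OC([C@@]1([OH:9])C)(C)C)ccc(C#N)c2.C[C:5]([n+:4]1cn(cc1)C)=O.[O-:2]C(=O)C>>c1c2c([C@H](Oc3ccc([nH]n3)=O)[C@@]([O:9][C:5](C)=O)(C(C)(O2)C)C)cc(C#N)c1.O=C([OH:2])C.n1(c[n:4]cc1)C`

B: What can be read off them?

A: In the substrate, O9 carries H9 and sits on a ring carbon that also bears a methyl group. The acetyl methylimidazolium is a cation, with the acetyl carbon C5 bonded to the ring nitrogen N4. The acetate is an anion and brings O2. O9-C5 and H9-O2 form, while C5-N4 and O9-H9 break.

A: The change drawn is an acyl transfer from an acyl imidazolium ion to an alcohol, with a carboxylate taking the proton.

B: What did a reading of the structures alone suggest?

A: The forecaster was given the structures, the bonds that change, the method and the questions, and no number. The forecaster reasoned that the acyl imidazolium would be an excellent acyl donor with a very good neutral leaving group. It argued that this should keep the barrier down.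

B: And what pushes against that?

A: The forecaster argued that a tertiary oxygen should pay an energy cost in reaching C5. It also reasoned that acetate should be a much weaker base than an alkoxide in the gas phase. The forecaster concluded that the proton should move only once the carbon-oxygen bond was substantially developing. The forecaster judged the barrier from that balance.

B: What transition state did it picture?

A: The forecaster pictured a pyramidalising C5 in a transition state like the addition stage. It expected the new O9-C5 bond to be long but well formed. It reasoned that donation from O9 to C5 would make the hydroxyl group much more acidic, so the proton should be largely handed over to acetate. It expected H9-O2 to be only somewhat longer than a normal hydroxyl bond, with H9 shared with O9.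

B: How large is the barrier?

A: The origin of both geometries and energies is the neural network potential OrbMol v2. The potential approximates ωB97M-V/def2-TZVPD. A small network taught on related steps at the potential's target DFT level corrected each electronic energy. Gas-phase electronic energy is meant, measured from the reactant-side minimum; at the start of the path the molecules lie together as one complex. The calculation puts the step at a barrier that comes to 14.3 kcal/mol. The blind forecast of 13.0 kcal/mol for the barrier lies 1.3 kcal/mol under the calculated value. The start is one located arrangement of the partners, in one conformer, which need not be the lowest.

B: And the step overall?

A: It carries an energy of reaction of -22.0 kcal/mol, from the first minimum to the last, the products lying together as one complex.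

B: Now the saddle point, beginning with the bond to the acetyl carbon.

A: GFN2-xTB gave the bond orders, of Wiberg's kind. The optimised structure shows an O9-C5 distance of 1.84 Å in the transition structure. The forecast of 1.80 Å for O9-C5 is 0.04 Å shorter than the calculated value. That same structure carries an O9-C5 bond order of 0.46. The product has O9-C5 at 1.34 Å at the path's end.

B: What about the bond to the ring nitrogen?

A: The reactant has a C5-N4 distance of 1.45 Å at the reactant end. The saddle point has C5-N4 at 1.54 Å at the transition state, together with a C5-N4 bond order of 0.78.

B: And the proton?

A: The hydroxyl group of the reactant has O9-H9 at 1.00 Å at the start of the path. The saddle point has an O9-H9 separation of 1.55 Å in the transition state, with an O9-H9 bond order of 0.14. On the acetate side it shows an H9-O2 bond order of 0.69.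

B: How long is that contact?

A: The product has H9-O2 measuring 1.01 Å at the product end of the path, and the saddle point has H9-O2 of length 1.03 Å in the transition state. The forecast of 1.12 Å for H9-O2 is 0.09 Å longer than the calculated value. Electronic energies contain no zero-point energy, while a hydrogen moves in this step. Not drawn is a hydrogen bond at the end, from the former H9 to N4. At the end of this path the imidazole has left the carbon; a shallow tetrahedral adduct on the way is not ruled out at the reference level.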